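Groups at the reacting atoms to start with. In the alkene `COC[C:9](C)=[CH2:6]`, C9 bears a methyl group and a methylene that leads on to a methoxy group, and it carries no hydrogen; C6 is a bare methylene end with two hydrogens. The ether oxygen of that arm stands two bonds away from C9 and takes no part in the bond changes. In the peracid `C[C:3](=[O:5])[O:4][OH:10]`, C3 bears a methyl group and the carbonyl oxygen O5, and it is joined through O4 to O10, the terminal oxygen of the peroxide link, which holds H10. The whole step as drawn: `COC[C:9](C)=[CH2:6].C[C:3](=[O:5])[O:4][OH:10]>>COC[C@:9]1(C)[CH2:6][O:10]1.C[C:3]([OH:5])=[O:4]`.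

As drawn, from left to right, this step is an epoxidation of an alkene by a peracid (the Prilezhaev reaction).

O10 is the atom handed over to the alkene. C6-O10 forms, C9-O10 forms, and O10-O4 breaks, which cuts O10 off from the peracid. C6-C9 drops to a single bond. H10 changes partners in the same step: O10-H10 breaks and H10-O5 forms. Inside the acid part, C3-O5 drops to a single bond and O4-C3 rises to a double bond, so the two oxygens on C3 swap roles: O5, the carbonyl oxygen of the peracid, is now the hydroxyl oxygen, and O4, once in the peroxide link, is now the carbonyl oxygen. New in `COC[C@:9]1(C)[CH2:6][O:10]1` is a three-membered ring of C6, C9 and O10, with C9 drawn as a defined stereocentre that keeps its methyl group and its arm. The other product is the carboxylic acid `CC(=O)O`.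

The geometries come from B3LYP-D3(BJ)/def2-SVP; the barriers, electronic energies in the gas phase, count from the separated molecules. From B3LYP/def2-SVP to B3LYP-D3(BJ)/def2-SVP this step's barrier goes from 14.8 kcal/mol to 9.4 kcal/mol: by -5.4 kcal/mol. For that change the class's median is -4.3 kcal/mol over 149 steps computed alike; eight of ten lie between -5.4 kcal/mol and -3.5 kcal/mol; this step lies at the lower edge of that span. Add the class's median to a barrier at B3LYP/def2-SVP: in eight of ten or more of these steps the sum lay within 1.1 kcal/mol of the barrier at B3LYP-D3(BJ)/def2-SVP; on a next step of the class allow for as much. This step's own sum, 10.5 kcal/mol, misses its barrier at B3LYP-D3(BJ)/def2-SVP by 1.1 kcal/mol: within the allowance.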